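Note to self, for when I come back to this step. Structures first: `C[N:5]=[N+:9]=[N-:4].CC(=O)[C:8](C)=[CH2:7]>>CC(=O)[C@@:8]1(C)[N:5](C)[N:9]=[N:4][CH2:7]1`. On the azide, N5 carries a methyl group, N9 is the central nitrogen with the formal positive charge, and N4 is the terminal nitrogen with the formal negative charge. On the alkene, C7 is a methylene end, while C8 carries a methyl group and an acetyl group. Two bonds form, N5-C8 and N4-C7, so the methyl-bearing nitrogen ends up on the substituted carbon. C8-C7 drops to a single bond. N5-N9 drops to a single bond. The product has a five-membered ring of C8, N5, N9, N4 and C7. The step drawn here, read from left to right, is a 1,3-dipolar cycloaddition of an azide to an alkene.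

The saddle point and the minima on both sides were optimised at B3LYP-D3(BJ)/def2-SVP. At the saddle point the reacting atoms form a ring of five atoms, and the carbonyl group on C8 is s-trans. Every other level here is a single point on those geometries. Open questions: how high is the barrier at the geometry's own level, how far does the number differ at each other level, and what is the reaction energy at each? What follows is electronic energy at B3LYP-D3(BJ)/def2-SVP in the gas phase, with each barrier counted from the separated molecules, wherever nothing else is named.

Shifts before barriers, starting with the two levels that keep the basis set of the geometry's own level. In electronic energy in the gas phase, the change from B3LYP-D3(BJ)/def2-SVP to PBE0-D3(BJ)/def2-SVP//B3LYP-D3(BJ)/def2-SVP moves the barrier, counted from the separated molecules, by 0.5 kcal/mol: the two values count as about the same. For the second level, in electronic energy in the gas phase, the change from B3LYP-D3(BJ)/def2-SVP to ωB97X-D/def2-SVP//B3LYP-D3(BJ)/def2-SVP raises the barrier, counted from the separated molecules, by 3.8 kcal/mol. For the third, in electronic energy in the gas phase, the change from B3LYP-D3(BJ)/def2-SVP to M06-2X/6-31G(d)//B3LYP-D3(BJ)/def2-SVP raises the barrier, counted from the separated molecules, by 3.3 kcal/mol. For the fourth, in electronic energy in the gas phase, the change from B3LYP-D3(BJ)/def2-SVP to ωB97M-V/def2-TZVP//B3LYP-D3(BJ)/def2-SVP raises the barrier, counted from the separated molecules, by 6.3 kcal/mol.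

Now the barriers themselves, with the levels in that order. The geometry's own level comes first, and the calculation gives a 10.7 kcal/mol barrier above the separated molecules, in electronic energy at B3LYP-D3(BJ)/def2-SVP in the gas phase. The first single-point level has a 10.2 kcal/mol barrier above the separated molecules, in electronic energy at PBE0-D3(BJ)/def2-SVP//B3LYP-D3(BJ)/def2-SVP in the gas phase. The second has a 14.5 kcal/mol barrier above the separated molecules, in electronic energy at ωB97X-D/def2-SVP//B3LYP-D3(BJ)/def2-SVP in the gas phase. The third has a 14.0 kcal/mol barrier above the separated molecules, in electronic energy at M06-2X/6-31G(d)//B3LYP-D3(BJ)/def2-SVP in the gas phase. The fourth has a 17.0 kcal/mol barrier above the separated molecules, in electronic energy at ωB97M-V/def2-TZVP//B3LYP-D3(BJ)/def2-SVP in the gas phase.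

Reaction energies next, in the same order. The geometry's own level has a reaction energy that comes to -26.4 kcal/mol between the separate, relaxed molecules of the two sides, in electronic energy at B3LYP-D3(BJ)/def2-SVP in the gas phase. The first single-point level has a reaction energy that comes to -34.3 kcal/mol between the separate, relaxed molecules of the two sides, in electronic energy at PBE0-D3(BJ)/def2-SVP//B3LYP-D3(BJ)/def2-SVP in the gas phase. The second has a reaction energy that comes to -33.8 kcal/mol between the separate, relaxed molecules of the two sides, in electronic energy at ωB97X-D/def2-SVP//B3LYP-D3(BJ)/def2-SVP in the gas phase. The third has a reaction energy that comes to -33.9 kcal/mol between the separate, relaxed molecules of the two sides, in electronic energy at M06-2X/6-31G(d)//B3LYP-D3(BJ)/def2-SVP in the gas phase. The fourth has a reaction energy that comes to -29.7 kcal/mol between the separate, relaxed molecules of the two sides, in electronic energy at ωB97M-V/def2-TZVP//B3LYP-D3(BJ)/def2-SVP in the gas phase.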